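`NC(=O)[C@@H:4]1[CH:2]=[CH:6][CH2:3]1>>NC(=O)/[CH:4]=[CH:2]/[CH:6]=[CH2:3]`

`Fc1c(F)c(F)c([C@@H:4]2[CH:2]=[CH:6][CH2:3]2)c(F)c1F>>Fc1c(F)c(F)c(/[CH:4]=[CH:2]/[CH:6]=[CH2:3])c(F)c1F`

As drawn, from left to right, either reaction is an electrocyclic ring opening of a cyclobutene.

Both reactants contain the same four-membered carbon ring, made up of C4, C2, C6 and C3, with a double bond between C2 and C6 and a methylene carbon at C3. C4 is a stereocentre: it is bonded to C2 and C3 in the ring and carries one hydrogen and the varied group. In both reactions C4-C3 breaks and the ring opens. C2-C6 drops to a single bond, and C4-C2 and C6-C3 each rise to a double bond. The reactant and product of each reaction are isomers. The carbamoyl member bears a carbamoyl group on C4: a carbonyl carbon joined to C4 and holding an oxygen and an amino group. The pentafluorophenyl member bears a pentafluorophenyl group on C4: a benzene ring joined through one ring carbon, with a fluorine on each of the other five. This group is the one difference between the two reactions. It sits directly on C4, an atom of the breaking bond, and none of its atoms belongs to the four-membered ring. Each product is an open-chain diene of the same four carbons, with a terminal methylene group at C3 and the varied group on C4, where it stands trans to C6 across C4-C2. The carbamoyl member gives an amide, and the pentafluorophenyl member gives a diene attached directly to the fluorinated ring.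

Both members' barriers are counted from the reactant at its lowest located minimum; both levels are asked on one set of geometries, optimised at B3LYP-D3(BJ)/def2-SVP; gaps of 1.0 kcal/mol or less are left uncalled; the barriers are told in electronic energy, in the gas phase.

The barriers at B3LYP/def2-SVP are 31.3 kcal/mol for the carbamoyl member and 28.1 kcal/mol for the pentafluorophenyl member; between the two lies a gap of 3.2 kcal/mol, the pentafluorophenyl member being the lower.

For the carbamoyl member the barrier at B3LYP-D3(BJ)/def2-SVP is 31.7 kcal/mol, for the pentafluorophenyl member it is 28.2 kcal/mol: the pentafluorophenyl member has the lower one, by 3.5 kcal/mol.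

The change from B3LYP/def2-SVP to B3LYP-D3(BJ)/def2-SVP moves the carbamoyl member's barrier by +0.4 kcal/mol and the pentafluorophenyl member's by +0.1 kcal/mol; taken as the pentafluorophenyl member's barrier less the carbamoyl member's, the gap is -3.2 kcal/mol at B3LYP/def2-SVP and -3.5 kcal/mol at B3LYP-D3(BJ)/def2-SVP, a move of 0.3 kcal/mol.

Across 177 counted pairs of 120 reactions in this class, barriers move by 0.7 kcal/mol in the median, gaps by 0.1 kcal/mol, each taken without its sign; in eight of ten pairs the gap moves by 0.8 kcal/mol at most; counted over the 113 pairs whose gap is called at B3LYP/def2-SVP: the same order at B3LYP-D3(BJ)/def2-SVP in 107, the other order in none, too close to call in 6; this pair is one of those counted.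

Should a further pair of this class come up, what the gap is at B3LYP/def2-SVP serves as the estimate at B3LYP-D3(BJ)/def2-SVP, and 0.8 kcal/mol is what eight of ten keep within; a single barrier is another matter: its median move, 0.7 kcal/mol, is at least twice the gap's, 0.1 kcal/mol; these numbers are on the change of level alone, not on how true either level is.

With 0.3 kcal/mol, the move of this pair's gap lies within the 0.8 kcal/mol that eight of ten keep; and the order stands: the lower barrier is the pentafluorophenyl member's at B3LYP/def2-SVP and at B3LYP-D3(BJ)/def2-SVP.

How often such an estimate holds was counted on some computed cases of the class; for further cases it may hold less often.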